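Which groups sit on or next to the reacting atoms of `C=CC[N+:6](=[CH2:5])[O-:1].C/[CH:7]=[CH:4]/C=O>>C=CC[N:6]1[CH2:5][C@H:4](C=O)[C@@H:7](C)[O:1]1`?

As drawn, from left to right, this step is a 1,3-dipolar cycloaddition of a nitrone to an alkene.

What does the nitrone `C=CC[N+:6](=[CH2:5])[O-:1]` bring? Its nitrogen N6 carries an allyl group, a double bond to the methylene end C5, and the oxygen O1. N6 has a positive formal charge and O1 a negative one. C5 has two hydrogens.

What does the alkene `C/[CH:7]=[CH:4]/C=O` bring? It is an aldehyde with a trans double bond between C4 and C7. C4 carries the formyl group and one hydrogen, and C7 carries a methyl group and one hydrogen.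

Which bonds are new in the product `C=CC[N:6]1[CH2:5][C@H:4](C=O)[C@@H:7](C)[O:1]1`? Two bonds form. C5-C4 links the methylene end of the nitrone to the formyl-bearing carbon, and O1-C7 links the oxygen to the methyl-bearing carbon.

Which bonds are gone? C5-N6 drops to a single bond, and C4-C7 drops to a single bond. The drawing shows no link between two atoms cut entirely.

What does the product look like? It is a neutral molecule with a saturated ring of five atoms, running N6, C5, C4, C7, O1. C4 and C7 are stereocentres, each drawn with a defined configuration.

The geometries come from B3LYP-D3(BJ)/def2-SVP and stay the same at both levels; each reaction energy is taken between the separate, relaxed molecules of the two sides; all energies are electronic energies in the gas phase. At B3LYP/def2-SVP this step's reaction energy is -21.4 kcal/mol; at B3LYP-D3(BJ)/def2-SVP it is -27.8 kcal/mol: the reaction energy shifts by -6.4 kcal/mol. Over 482 counted steps of this class, the median shift is -7.4 kcal/mol and eight of ten fall between -9.0 kcal/mol and -6.1 kcal/mol; this step is among those counted and lies inside that span. On a further step of the class, the estimate of the reaction energy at B3LYP-D3(BJ)/def2-SVP is the value at B3LYP/def2-SVP less 7.4 kcal/mol, give or take 1.6 kcal/mol, as far as that span reaches from the median; the margin is on the shift between the two levels alone, not on how accurate either level is. This step by the rule: -21.4 kcal/mol less 7.4 kcal/mol comes to -28.8 kcal/mol, where B3LYP-D3(BJ)/def2-SVP gives -27.8 kcal/mol, 1.0 kcal/mol away, inside the margin.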